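Question: what does "the barrier" mean for the step `CC(=O)OC[C:6]1([C:9](=[O:2])[N-:8][O:1][C:3](C)=O)CC1>>CC(=O)OC[C:6]1([N:8]=[C:9]=[O:2])CC1.C[C:3](=O)[O-:1]`, and how high is it?

One bond forms, C6-N8, and two break, C6-C9 and N8-O1. C6 leaves C9 and ends on N8, and C9-N8 rises to a double bond. The reactant carries its formal negative charge on N8, and the carboxylate ion carries it on O1. The carbon ring of the reactant has three members, and it stays intact in the drawn product. The step drawn here, read from left to right, is a Lossen rearrangement of an O-acyl hydroxamate anion to an isocyanate and a carboxylate ion.

The saddle point of this step can be quoted as several numbers. How high does it lie in each kind of energy, and from which zero is it counted?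

Here the level is ωB97M-V/def2-TZVP//B3LYP-D3(BJ)/ma-def2-SVP (with p functions on hydrogen) in a conductor-like polarizable continuum model of water, energies are told in electronic energy and a barrier is measured from the reactant at its lowest located minimum, save where something else is named; the geometries were optimised in that medium too. On that footing the step has a barrier that comes to 32.7 kcal/mol in electronic energy above the reactant at its lowest located minimum at ωB97M-V/def2-TZVP//B3LYP-D3(BJ)/ma-def2-SVP (with p functions on hydrogen) in a conductor-like polarizable continuum model of water.

The next kind of energy brings in the zero-point energy, and the step then shows a barrier that comes to 29.7 kcal/mol in electronic energy with zero-point energy above the reactant at its lowest located minimum at ωB97M-V/def2-TZVP//B3LYP-D3(BJ)/ma-def2-SVP (with p functions on hydrogen) in a conductor-like polarizable continuum model of water. Enthalpy comes after that, with a barrier that comes to 30.3 kcal/mol in enthalpy above the reactant at its lowest located minimum at ωB97M-V/def2-TZVP//B3LYP-D3(BJ)/ma-def2-SVP (with p functions on hydrogen) in a conductor-like polarizable continuum model of water.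

The free energy of activation is the Gibbs free energy of the saddle point minus that of the reactant, the quantity that enters the rate constant of transition state theory. With every mode harmonic, the step has a barrier that comes to 28.5 kcal/mol in free energy (harmonic, 1 atm) above the reactant at its lowest located minimum at ωB97M-V/def2-TZVP//B3LYP-D3(BJ)/ma-def2-SVP (with p functions on hydrogen) in a conductor-like polarizable continuum model of water. The treatment of the low modes is the next choice, and it gives a barrier that comes to 28.9 kcal/mol in free energy (low modes after Grimme, 1 atm) above the reactant at its lowest located minimum at ωB97M-V/def2-TZVP//B3LYP-D3(BJ)/ma-def2-SVP (with p functions on hydrogen) in a conductor-like polarizable continuum model of water.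

The standard state remains. The harmonic treatment then gives a barrier that comes to 28.5 kcal/mol in free energy (harmonic, 1 M) above the reactant at its lowest located minimum at ωB97M-V/def2-TZVP//B3LYP-D3(BJ)/ma-def2-SVP (with p functions on hydrogen) in a conductor-like polarizable continuum model of water. The treatment of the low modes gives a barrier that comes to 28.9 kcal/mol in free energy (low modes after Grimme, 1 M) above the reactant at its lowest located minimum at ωB97M-V/def2-TZVP//B3LYP-D3(BJ)/ma-def2-SVP (with p functions on hydrogen) in a conductor-like polarizable continuum model of water. For comparison, at B3LYP-D3(BJ)/ma-def2-SVP (with p functions on hydrogen) in a conductor-like polarizable continuum model of water, free energy (low modes after Grimme, 1 M) in place of electronic energy lowers the barrier, counted from the reactant at its lowest located minimum, by 3.8 kcal/mol.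

From where is the count made? Every barrier so far starts from the reactant at its lowest located minimum. The minimum at the reactant end of the path is a starting point of its own, and from there the step has a barrier that comes to 32.7 kcal/mol in electronic energy above the minimum at the reactant end of the path at ωB97M-V/def2-TZVP//B3LYP-D3(BJ)/ma-def2-SVP (with p functions on hydrogen) in a conductor-like polarizable continuum model of water.

Where does the step lead? It ends at the isocyanate `CC(=O)OCC1(N=C=O)CC1` and the carboxylate ion `CC(=O)[O-]`. The step has a -28.5 kcal/mol reaction energy in electronic energy between the minima at the two ends of the path at ωB97M-V/def2-TZVP//B3LYP-D3(BJ)/ma-def2-SVP (with p functions on hydrogen) in a conductor-like polarizable continuum model of water. The path also shows a -33.7 kcal/mol reaction energy in electronic energy between the minima at the two ends of the path at B3LYP-D3(BJ)/ma-def2-SVP (with p functions on hydrogen) in a conductor-like polarizable continuum model of water.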